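Notes to self, starting from the drawing: `CC(=O)/[CH:9]=[N+:4](/C)[O-:8].C[C:3](C)=[CH:7][N+](=O)[O-]>>CC(=O)[C@H:9]1[N:4](C)[O:8][C:3](C)(C)[C@H:7]1[N+](=O)[O-]`.

On the left, C9 carries a hydrogen and a carbonyl group that bears a methyl group, and C9 is double-bonded to N4. N4 carries a methyl group and O8, with the formal plus charge on N4 and the formal minus charge on O8. In the other molecule, C3 carries two methyl groups and C7 carries a hydrogen and the nitro group, and C3 and C7 share a double bond.

On the right, C9-C7 forms and O8-C3 forms. These two new bonds close a five-membered ring of C9, N4, O8, C3 and C7. C9-N4 drops to a single bond, and C7-C3 drops to a single bond. The nitro group and the carbonyl group end up on neighbouring ring atoms.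

The step drawn here, read from left to right, is a 1,3-dipolar cycloaddition of a nitrone to an alkene.

The saddle point is exo, with the carbonyl group s-cis to the C9-N4 bond, and the reacting atoms form a ring of five atoms there. It and the minima on both sides were optimised at B3LYP-D3(BJ)/def2-SVP in the gas phase. Every other level here is a single point on those geometries. So, two things to pin down. How high is the barrier at each level? And how far does the number differ from level to level?

Energies are given in electronic energy at B3LYP-D3(BJ)/def2-SVP in the gas phase and a barrier is counted from the separated molecules, unless something else is named. The calculation starts from a barrier of 9.2 kcal/mol in electronic energy above the separated molecules at B3LYP-D3(BJ)/def2-SVP in the gas phase. A different basis set under the geometry's functional gives a barrier of 9.7 kcal/mol in electronic energy above the separated molecules at B3LYP-D3(BJ)/6-31G(d)//B3LYP-D3(BJ)/def2-SVP in the gas phase. A second functional on that basis set brings a barrier of 9.0 kcal/mol in electronic energy above the separated molecules at M06-2X/6-31G(d)//B3LYP-D3(BJ)/def2-SVP in the gas phase. The next basis set for that functional gives a barrier of 15.0 kcal/mol in electronic energy above the separated molecules at M06-2X/def2-TZVP//B3LYP-D3(BJ)/def2-SVP in the gas phase. The last functional on my list, with its own basis set, comes to a barrier of 15.4 kcal/mol in electronic energy above the separated molecules at ωB97X-D/6-311+G(d,p)//B3LYP-D3(BJ)/def2-SVP in the gas phase.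

Now the reaction energies, level by level in the same order. The geometry's own level has a -24.7 kcal/mol reaction energy in electronic energy between the separate, relaxed molecules of the two sides at B3LYP-D3(BJ)/def2-SVP in the gas phase. The change of basis set gives a -24.6 kcal/mol reaction energy in electronic energy between the separate, relaxed molecules of the two sides at B3LYP-D3(BJ)/6-31G(d)//B3LYP-D3(BJ)/def2-SVP in the gas phase. The second functional brings a -36.2 kcal/mol reaction energy in electronic energy between the separate, relaxed molecules of the two sides at M06-2X/6-31G(d)//B3LYP-D3(BJ)/def2-SVP in the gas phase. Its next basis set gives a -29.5 kcal/mol reaction energy in electronic energy between the separate, relaxed molecules of the two sides at M06-2X/def2-TZVP//B3LYP-D3(BJ)/def2-SVP in the gas phase. The last entry is a -28.4 kcal/mol reaction energy in electronic energy between the separate, relaxed molecules of the two sides at ωB97X-D/6-311+G(d,p)//B3LYP-D3(BJ)/def2-SVP in the gas phase.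

Back to the barrier, each level now set against the geometry's own. From B3LYP-D3(BJ)/def2-SVP to B3LYP-D3(BJ)/6-31G(d)//B3LYP-D3(BJ)/def2-SVP the barrier, counted from the separated molecules, moves by 0.5 kcal/mol: the two values count as about the same; both barriers are in electronic energy in the gas phase. Next, from B3LYP-D3(BJ)/def2-SVP to M06-2X/6-31G(d)//B3LYP-D3(BJ)/def2-SVP the barrier, counted from the separated molecules, moves by 0.2 kcal/mol: the two values count as about the same; both barriers are in electronic energy in the gas phase. Then, from B3LYP-D3(BJ)/def2-SVP to M06-2X/def2-TZVP//B3LYP-D3(BJ)/def2-SVP the barrier, counted from the separated molecules, rises by 5.8 kcal/mol; both barriers are in electronic energy in the gas phase. And for the last entry, from B3LYP-D3(BJ)/def2-SVP to ωB97X-D/6-311+G(d,p)//B3LYP-D3(BJ)/def2-SVP the barrier, counted from the separated molecules, rises by 6.2 kcal/mol; both barriers are in electronic energy in the gas phase.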